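Two bonds have to be made in `COC(=O)C[N+:9](=[CH2:3])[O-:8].c1coc(C[C:4]#[CH:7])n1>>COC(=O)C[N:9]1[CH2:3][C:4](Cc2ncco2)=[CH:7][O:8]1`: C3-C4 and O8-C7. The first ties the methylene end C3 on N9 to the internal alkyne carbon C4, and the second ties the oxygen O8 to the terminal alkyne carbon C7. No bond is cut outright in the drawing. C3-N9 drops to a single bond, and C4-C7 drops to a double bond. On the left, N9 carries a formal plus and O8 a formal minus; on the right, both are neutral. The methylene with the methyl ester group stays on N9, and the methylene with the oxazole ring stays on C4. The product holds a five-membered ring of N9, C3, C4, C7 and O8.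

The step drawn here, read from left to right, is a 1,3-dipolar cycloaddition of a nitrone to an alkyne.

The saddle point and the minima on both sides were optimised at B3LYP-D3(BJ)/def2-SVP, and every other level named here is a single point on those geometries. At the saddle point the reacting atoms form a ring of five atoms. How high is the barrier to that saddle point? What does each single point give for it, and how far does each value lie from the value at the geometry's own level?

Here the level is B3LYP-D3(BJ)/def2-SVP in the gas phase, energies are told in electronic energy and a barrier is measured from the separated molecules, save where something else is named. To begin with the optimised saddle point, the step has a barrier of 3.1 kcal/mol at B3LYP-D3(BJ)/def2-SVP in the gas phase, in electronic energy, above the separated molecules. Next in the series comes a barrier of 12.9 kcal/mol at B3LYP/def2-SVP//B3LYP-D3(BJ)/def2-SVP in the gas phase, in electronic energy, above the separated molecules. A change of basis set brings a barrier of 2.5 kcal/mol at B3LYP-D3(BJ)/6-31G(d)//B3LYP-D3(BJ)/def2-SVP in the gas phase, in electronic energy, above the separated molecules. The calculation then yields a barrier of 9.6 kcal/mol at M06-2X/6-311+G(d,p)//B3LYP-D3(BJ)/def2-SVP in the gas phase, in electronic energy, above the separated molecules. Another single point supplies a barrier of 10.5 kcal/mol at ωB97X-D/6-311+G(d,p)//B3LYP-D3(BJ)/def2-SVP in the gas phase, in electronic energy, above the separated molecules. The series closes with a barrier of 12.4 kcal/mol at ωB97X-D/def2-TZVP//B3LYP-D3(BJ)/def2-SVP in the gas phase, in electronic energy, above the separated molecules.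

What of the reaction as a whole, from the two reactants to the ring? The optimised minima have a -57.3 kcal/mol reaction energy at B3LYP-D3(BJ)/def2-SVP in the gas phase, in electronic energy, between the separate, relaxed molecules of the two sides. The single points, in the same order, open with a -47.5 kcal/mol reaction energy at B3LYP/def2-SVP//B3LYP-D3(BJ)/def2-SVP in the gas phase, in electronic energy, between the separate, relaxed molecules of the two sides. Next stands a -59.7 kcal/mol reaction energy at B3LYP-D3(BJ)/6-31G(d)//B3LYP-D3(BJ)/def2-SVP in the gas phase, in electronic energy, between the separate, relaxed molecules of the two sides. The series continues with a -54.7 kcal/mol reaction energy at M06-2X/6-311+G(d,p)//B3LYP-D3(BJ)/def2-SVP in the gas phase, in electronic energy, between the separate, relaxed molecules of the two sides. Then there is a -53.7 kcal/mol reaction energy at ωB97X-D/6-311+G(d,p)//B3LYP-D3(BJ)/def2-SVP in the gas phase, in electronic energy, between the separate, relaxed molecules of the two sides. The last entry is a -52.7 kcal/mol reaction energy at ωB97X-D/def2-TZVP//B3LYP-D3(BJ)/def2-SVP in the gas phase, in electronic energy, between the separate, relaxed molecules of the two sides.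

Now the distance of each barrier from the one at the geometry's own level, level by level. From B3LYP-D3(BJ)/def2-SVP to B3LYP/def2-SVP//B3LYP-D3(BJ)/def2-SVP the barrier, counted from the separated molecules, rises by 9.8 kcal/mol; both barriers are in electronic energy in the gas phase. With the change of basis set, from B3LYP-D3(BJ)/def2-SVP to B3LYP-D3(BJ)/6-31G(d)//B3LYP-D3(BJ)/def2-SVP the barrier, counted from the separated molecules, moves by 0.6 kcal/mol: the two values count as about the same; both barriers are in electronic energy in the gas phase. For the next single point, from B3LYP-D3(BJ)/def2-SVP to M06-2X/6-311+G(d,p)//B3LYP-D3(BJ)/def2-SVP the barrier, counted from the separated molecules, rises by 6.5 kcal/mol; both barriers are in electronic energy in the gas phase. Then, from B3LYP-D3(BJ)/def2-SVP to ωB97X-D/6-311+G(d,p)//B3LYP-D3(BJ)/def2-SVP the barrier, counted from the separated molecules, rises by 7.4 kcal/mol; both barriers are in electronic energy in the gas phase. Finally, from B3LYP-D3(BJ)/def2-SVP to ωB97X-D/def2-TZVP//B3LYP-D3(BJ)/def2-SVP the barrier, counted from the separated molecules, rises by 9.3 kcal/mol; both barriers are in electronic energy in the gas phase.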